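On seeing the structures, the forecaster thought at once of the pyridine nitrogen and of the negative charge it could carry. The step as drawn is `c1cncc([c:3]1[Cl:9])-c1ccc(cc1)[C@@H]1COC2(C=CC(C=C2)=O)O1.[n-:7]1nccc1>>c1cc(-c2cncc[c:3]2-[n:7]2cccn2)ccc1[C@H]1OC2(C=CC(=O)C=C2)OC1.[Cl-:9]`. The step is an attack of an anionic nucleophile on an aromatic carbon that carries a halogen. The pyridine ring of the substrate bears the chlorine on C3, and the ring carbon next to C3 bears a benzene ring. The pyrazolide is a five-membered ring with two adjacent nitrogens and a formal negative charge. Two bonds change: C3-N7 forms and C3-Cl9 breaks.

The forecaster reasoned that a single ring nitrogen para to C3 should activate that carbon only moderately. The forecaster judged the pyrazolide a modest nucleophile since its charge would be spread over the ring. It expected this anion to remain reactive all the same. The forecaster reasoned that chloride should leave easily as the much weaker base. The forecaster pictured the highest point near the attack of N7. The forecaster expected N7 to be substantially bonded at that point, and it expected C3-Cl9 to be stretched only moderately beyond its normal length. The forecaster reasoned that the anion would bind to the substrate ahead of reaction, and that part of this binding should be given up at the transition state. The forecaster reasoned that this loss should add to the barrier.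

Energies and geometries are those of OrbMol v2, a neural network potential. Here, numbers mean gas-phase electronic energy, counted from the complex of both partners, if nothing else is said. The step faces an 11.8 kcal/mol barrier, and the blind forecast of 17.0 kcal/mol for the barrier lay 5.2 kcal/mol too high. The overall change carries a -45.5 kcal/mol reaction energy, from the first minimum to the last, with the products together as one complex. The barrier rests on a single starting conformer.

For the bonds themselves, bond orders (Wiberg) and charges come from GFN2-xTB. The saddle point has C3-N7 with a bond order of 0.37 in the transition state beside C3-Cl9 with a bond order of 0.90. Between the two partners, the pyrazolide has given up charge at the transition state, and the substrate has taken up charge at the saddle point.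

For the carbon-chlorine bond, the reactant has a C3-Cl9 separation of 1.73 Å at the start of the path. The optimised saddle point has C3-Cl9 at 1.79 Å at the transition state, and the forecast of 2.05 Å for C3-Cl9 lay 0.26 Å too long. On the nitrogen side, the product has C3-N7 of length 1.41 Å in the path's last minimum. The saddle point in the calculation returns a C3-N7 separation of 1.99 Å in the transition structure. The forecast of 1.85 Å for C3-N7 came out 0.14 Å too short. The potential aims to copy ωB97M-V/def2-TZVPD. A shift fitted to DFT on similar steps lowered the energy of the saddle point by three tenths of a kcal/mol.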